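The forecaster reasoned from `C/[CH:7]=[CH:6]\[CH:8]=[CH2:5].CCC/[CH:4]=[N:1]/C>>CCC[C@@H:4]1[C@@H:7](C)[CH:6]=[CH:8][CH2:5][N:1]1C` that both molecules would meet unactivated, each carrying only small alkyl groups. As drawn, from left to right, this step is a hetero-Diels-Alder reaction of a diene with a heterodienophile. Partner A is `[CH2:5]=[CH:8]/[CH:6]=[CH:7]\C`, which bears C5, C6, C7 and C8, and partner B is `CCC/[CH:4]=[N:1]/C`, which bears N1 and C4.

The drawing fixes the connections. C7 bears the methyl group and C5 is the methylene end of the chain, while C4 bears the propyl chain and N1 bears a methyl group. C7-C4 forms, C5-N1 forms, and a ring of six atoms closes. C6-C8 rises to a double bond, C7-C6 drops to a single bond, C8-C5 drops to a single bond, and C4-N1 drops to a single bond.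

The forecaster thought the match between the two partners would be poor. The methyl group on C7 should add a cost as the diene ends pinch inward. The forecaster expected a further penalty from the union of two molecules into one. The forecaster inferred a figure for the barrier from these three costs. For the geometry, the forecaster expected two unequal forming bonds. It reasoned that C7-C4 would be the more advanced one because it joins the softer, more polarizable end of partner B. C5-N1 should lag at the harder end that bears the lone pair, and it should stay noticeably longer. The forecaster judged that both bonds would still be short of their final lengths while the ring was taking shape. It concluded that the transition state would be central.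

In the calculation, the path has a single stage. The saddle point is the place to begin, at the two contacts that the ring needs. The optimised structure there has C7-C4 at 2.24 Å at the transition state. The forecast of 2.15 Å for C7-C4 was 0.09 Å too short, which counts as a hit. The other contact appears with C5-N1 at 2.03 Å. The forecast of 2.40 Å for C5-N1 was 0.37 Å too long. The finished ring has C7-C4 at 1.56 Å at the product end of the path and C5-N1 at 1.46 Å.

How far have the bonds come at the saddle point? Bond orders are Wiberg bond orders in the IAO basis and charges are IAO charges, at B3LYP-D3(BJ)/def2-SVP. The two new bonds appear as C7-C4 with a bond order of 0.36 at the transition state and C5-N1 with a bond order of 0.45. The carbon chain of partner A shows C6-C8 with a bond order of 1.43, C7-C6 with a bond order of 1.42 and C8-C5 with a bond order of 1.42. The carbon-nitrogen bond of partner B appears as C4-N1 with a bond order of 1.49. Measured along the way to the product, C7-C4 has covered 38% of the way to its product bond order, and C5-N1 has covered 44% of the way to its product bond order. The forecast that C7-C4 would be the more advanced bond does not hold: C5-N1 is shorter and further along. On average the two forming bonds stand at 41% of their change in bond order. The step has a synchronicity of 0.92 at the transition state. The blind forecast that the transition state would be central holds: this is a central transition state.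

What happens to the charges at the atoms that meet? The methylene end of partner A holds a charge of -0.29 e on C5 at the reactant end of the path and then a charge of -0.18 e on C5 at the transition state. The nitrogen of partner B holds a charge of -0.27 e on N1 at the reactant end of the path and then a charge of -0.26 e on N1 at the transition state. Over the whole molecules, the calculation places a net charge of 0.02 e on partner A at the transition state and a net charge of -0.02 e on partner B at the transition state.

Now the energies. Unless something else is named, barriers are counted from the separated molecules and given in free energy (low modes after Grimme, 1 M), in the gas phase, at ωB97M-V/def2-TZVP//B3LYP-D3(BJ)/def2-SVP. Which pairing of frontier orbitals stands closest? The gap from the HOMO of partner B to the LUMO of partner A at B3LYP-D3(BJ)/def2-SVP, 5.9 eV, is smaller than the gap from the HOMO of partner A to the LUMO of partner B at B3LYP-D3(BJ)/def2-SVP, 6.3 eV. Bending the two molecules into their saddle-point shapes comes at a price, and the electronic distortion energy of partner B at B3LYP-D3(BJ)/def2-SVP in the gas phase, 11.4 kcal/mol, is smaller than that of partner A, 33.1 kcal/mol. Against that price stands an electronic interaction energy of -16.1 kcal/mol between the two distorted partners at the transition state at B3LYP-D3(BJ)/def2-SVP in the gas phase. The step as a whole has a -13.5 kcal/mol reaction energy at ωB97M-V/def2-TZVP//B3LYP-D3(BJ)/def2-SVP in the gas phase, in free energy (low modes after Grimme, 1 M), between the separate, relaxed molecules of the two sides.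

How high is the climb? In electronic energy, the computed figure is a barrier of 28.3 kcal/mol at B3LYP-D3(BJ)/def2-SVP in the gas phase, in electronic energy, above the separated molecules. In free energy, the calculation gives a barrier of 49.5 kcal/mol at ωB97M-V/def2-TZVP//B3LYP-D3(BJ)/def2-SVP in the gas phase, in free energy (low modes after Grimme, 1 M), above the separated molecules. The blind forecast of 33.0 kcal/mol for the barrier in free energy (low modes after Grimme, 1 M) above the separated molecules at ωB97M-V/def2-TZVP//B3LYP-D3(BJ)/def2-SVP in the gas phase was 16.5 kcal/mol too low.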